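`CCC(=O)/[C:5](=[CH:6]/[CH:8]=[CH2:7])[CH:4]=[CH2:3]>>CCC(=O)[C:5]1=[CH:4][CH2:3][CH2:7][CH:8]=[CH:6]1`

`CC(=O)c1ccc(/[C:5](=[CH:6]/[CH:8]=[CH2:7])[CH:4]=[CH2:3])cc1>>CC(=O)c1ccc([C:5]2=[CH:4][CH2:3][CH2:7][CH:8]=[CH:6]2)cc1`

As drawn, from left to right, either reaction is a 6 pi electrocyclic ring closure.

Both reactions share one carbon skeleton: a conjugated triene, an open chain of six carbons running C3, C4, C5, C6, C8, C7, with double bonds between C3 and C4, between C5 and C6, and between C8 and C7. C3 and C7 are the methylene ends of the chain, and C4 and C8 are drawn on the same side of the double bond between C5 and C6. In the propanoyl member and the 4-acetylphenyl member alike, one new bond forms, C7-C3, and it joins the two methylene ends. No bond breaks. C4-C3, C6-C5 and C7-C8 each drop to a single bond, while C5-C4 and C8-C6 each rise to a double bond.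

The one group that is changed sits on C5, an inner atom of the chain. C5 is no end of the new bond: it stands next to C4, which is bonded to C3. In the propanoyl member, the carbonyl carbon of a ketone is bonded directly to C5, and an ethyl group stands on its other side. In the 4-acetylphenyl member, a benzene ring is bonded to C5, with an acetyl group on the ring carbon para to that bond.

Each product is a cyclohexadiene, a six-membered carbon ring. The ring runs C5, C4, C3, C7, C8, C6, with C3 and C7 as adjacent methylene carbons and the group of each member on C5.

The numbers compared are electronic energies at B3LYP-D3(BJ)/def2-SVP; for either member a barrier is the height above the reactant at its lowest located minimum; one set of geometries, from the gas phase, serves both media; two barriers that lie 1.0 kcal/mol or less apart count as too close to call.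

The propanoyl member comes to a barrier of 23.8 kcal/mol in the gas phase, the 4-acetylphenyl member to one of 26.6 kcal/mol: the propanoyl member has the lower barrier, by 2.8 kcal/mol.

In a conductor-like polarizable continuum model of acetonitrile the calculation gives 23.8 kcal/mol for the propanoyl member and 26.5 kcal/mol for the 4-acetylphenyl member; the propanoyl member's is the lower by 2.7 kcal/mol.

From the gas phase to the conductor-like model of acetonitrile the propanoyl member's barrier moves by 0.0 kcal/mol and the 4-acetylphenyl member's by -0.1 kcal/mol; the gap, the 4-acetylphenyl member's barrier less the propanoyl member's, goes from +2.8 kcal/mol to +2.7 kcal/mol: a move of 0.1 kcal/mol.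

Over 146 counted pairs, made of 97 reactions of this class, the same change of medium moves a barrier by 0.2 kcal/mol in the median and a pair's gap by 0.2 kcal/mol, sizes without sign; eight of ten gaps move by 0.5 kcal/mol or less; the order that is called in the gas phase, in 92 pairs, stands in the conductor-like model of acetonitrile in 81, is turned round in none and is too close to call in 11; the class's count takes in this pair too.

When a further pair of the class is taken up, take the gap in the gas phase as the estimate of the gap in the conductor-like model of acetonitrile, usually to within 0.5 kcal/mol; a barrier's own median move, 0.2 kcal/mol, does not exceed a gap's 0.2 kcal/mol; these numbers leave aside how near the continuum model comes to the truth.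

The gap of this pair moves by 0.1 kcal/mol, which lies within the 0.5 kcal/mol that covers eight cases of ten; the propanoyl member has the lower barrier in the gas phase and in the conductor-like model of acetonitrile alike: the order holds.

How often such an estimate holds was counted on some computed cases of the class; for further cases it may hold less often.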